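Start with what sits on and next to the reacting atoms in `C=CC[N+:6](=[CH2:7])[O-:1].C[C:5](C)=[CH2:2]>>C=CC[N:6]1[CH2:7][C:5](C)(C)[CH2:2][O:1]1`: an allyl group on N6 of the left-hand molecule, two methyl groups on C5 of the right-hand one. The step drawn here, read from left to right, is a 1,3-dipolar cycloaddition of a nitrone to an alkene.

The nitrone: N6 carries the formal positive charge and has three neighbours, namely O1, C7 and the methylene carbon of the allyl group. O1 carries the formal negative charge and is bonded to N6 alone. C7 is a methylene end, double-bonded to N6, with two hydrogens and nothing else on it. The allyl group ends in a carbon-carbon double bond of its own, which stands outside the labelled atoms and is drawn unchanged in the product.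

The alkene is isobutene. C5 holds the two methyl groups and no hydrogen; C2 is a methylene end with two hydrogens.

Now the changes. Two bonds form. C7-C5 forms, joining the methylene end of the nitrone to the alkene carbon with the methyl groups. O1-C2 forms, joining the oxygen to the methylene end of the alkene. C7-N6 drops to a single bond, and C5-C2 drops to a single bond. At the saddle point the reacting atoms form a ring of five atoms.

The product as drawn is neutral, with a new five-membered ring that holds nitrogen and oxygen side by side. N6 keeps its allyl group, and C5 is now a quaternary carbon bearing its two methyl groups between two ring methylenes.

The geometries come from B3LYP-D3(BJ)/def2-SVP; the barriers, electronic energies in the gas phase, count from the separated molecules. +4.9 kcal/mol: by so much this step's barrier moves from B3LYP-D3(BJ)/def2-SVP, 11.4 kcal/mol, to B3LYP-D3(BJ)/def2-TZVP, 16.3 kcal/mol. Eight of ten of the 299 steps of its class computed alike show a move between +4.3 kcal/mol and +6.6 kcal/mol, with a median of +5.5 kcal/mol: this step lies inside that span. For a next step of this class computed alike: add the class's median to the barrier at B3LYP-D3(BJ)/def2-SVP and allow for 1.2 kcal/mol: in eight of ten or more of these steps the sum lay that near the barrier at B3LYP-D3(BJ)/def2-TZVP. For this step too the sum came within the allowance: 16.9 kcal/mol, 0.6 kcal/mol from its barrier at B3LYP-D3(BJ)/def2-TZVP; taken as it is, the barrier at B3LYP-D3(BJ)/def2-SVP misses that at B3LYP-D3(BJ)/def2-TZVP by 4.9 kcal/mol; this step is itself among the 299 steps counted.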